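On seeing `O[C:7](N[CH:1]=[CH2:2])=[O:6]` and `O[C@:7]12N[C@H:1]1[CH2:2][O:6]2`, the forecaster thought of two double bonds closing on each other inside one molecule. The drawn structures say as much. The carbon-oxygen double bond and the carbon-carbon double bond hang on the same nitrogen. C7-C1 forms and C2-O6 forms. The reacting atoms C7, C1, C2 and O6 make a ring of four atoms. C7 keeps its hydroxyl group throughout.

How high would the barrier be? The forecaster reasoned that a thermal four-centre closure of two double bonds should be electronically unfavourable. It reasoned that the tether through nitrogen would keep the two double bonds from a comfortable approach. It also argued that C2 and O6 would both carry surplus electron density, so that their polarities should not suit a new bond between them. From all this the forecaster expected a very costly climb and a product standing above the reactant.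

Where on the path would the transition state sit? The forecaster reasoned that a costly product should pull the transition state toward itself, so that it would come late.

How long would the two new bonds be at that point? The forecaster expected the carbon-carbon contact to be the more advanced of the two, because it thought this the tighter of the tethered approaches. The carbon-oxygen contact should, in the forecaster's view, trail slightly.

Now the geometry. The saddle point of the calculation shows C7-C1 at 1.91 Å and C2-O6 at 1.52 Å at the transition state. For reference, the closed rings have C7-C1 at 1.48 Å at the product end of the path and C2-O6 at 1.46 Å.

How far has each bond come? A word on terms: by bond order is meant the Wiberg bond order in the IAO basis, by charge the IAO charge, at B3LYP-D3(BJ)/def2-SVP. The calculation gives a bond order of 0.45 for C7-C1 at the transition state and a bond order of 0.81 for C2-O6. In terms of progress, C7-C1 stands at 49% of its change in bond order, while C2-O6 stands at 87% of its change in bond order. The forecaster's guess that the carbon-carbon contact would be the more advanced does not hold. On the sequence, along the path C7-C1 lags behind C2-O6, and the path has a single stage. The two old double bonds are found with a bond order of 1.07 for C1-C2 at the transition state and a bond order of 1.09 for C7-O6.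

What do the charges do on the carbon-carbon unit? The calculation puts -0.04 e on C1 at the reactant end of the path and -0.34 e on C2. At the saddle point it puts -0.34 e on C1 at the transition state and -0.05 e on C2.

What does the closure cost? A convention comes in here: unless something else is named, an energy here is an electronic energy at M06-2X/def2-TZVP on geometries from B3LYP-D3(BJ)/def2-SVP in the gas phase, and a barrier is counted from the minimum at the reactant end of the path. The calculation gives a 90.9 kcal/mol barrier in electronic energy above the minimum at the reactant end of the path at M06-2X/def2-TZVP//B3LYP-D3(BJ)/def2-SVP in the gas phase. For the step as a whole it gives a reaction energy of 63.9 kcal/mol in electronic energy between the minima at the two ends of the path at M06-2X/def2-TZVP//B3LYP-D3(BJ)/def2-SVP in the gas phase.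

The verdicts come item by item. On the energy, the blind forecast of 60.0 kcal/mol for the barrier in electronic energy above the minimum at the reactant end of the path at M06-2X/def2-TZVP//B3LYP-D3(BJ)/def2-SVP in the gas phase came out 30.9 kcal/mol too low. On the place of the saddle point, the blind forecast that the transition state would be late holds: the transition state is late. On the carbon-carbon distance, the blind forecast of 2.05 Å for C7-C1 at the transition state came out 0.14 Å too long, which counts as a hit. On the carbon-oxygen distance, the forecast of 1.95 Å for C2-O6 came out 0.43 Å too long.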